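`C[Si](C)(C)O[C:1](=[CH2:8])[CH2:3][O:6][C:5]#[N:2]`

Note to self, reading the structures. C1 carries the trimethylsilyloxy group through its oxygen and is the middle carbon of the chain C8, C1, C3; the cyanate oxygen O6 sits on C3, and the terminal methylene carbon C8 bears two hydrogens and no other group: `C[Si](C)(C)O[C:1](=[CH2:8])[CH2:3][O:6][C:5]#[N:2]>>C[Si](C)(C)O[C:1]([CH2:8][N:2]=[C:5]=[O:6])=[CH2:3]`. The step drawn here, read from left to right, is a [3,3]-sigmatropic rearrangement of an allylic cyanate or thiocyanate to an isocyanate or isothiocyanate.

The reactant is a silyl enol ether whose carbon C1 is double-bonded to C8 and single-bonded to C3. Its other arm is a cyanate: C3 is bound to O6, O6 to C5, and C5 is triple-bonded to N2. C3 also carries two hydrogens. Nothing in either molecule bears a formal charge. The silicon with its three methyl groups stands outside the reacting atoms, and the oxygen that joins it to C1 stays in place on C1.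

Two bonds change outright. N2-C8 forms, a new bond from the nitrogen end of the cyano group to the methylene end of the alkene. O6-C3 breaks, which takes the cyanate oxygen off C3. Four further bonds change their order as drawn. C1-C8 drops to a single bond and C3-C1 rises to a double bond. N2-C5 drops to a double bond and C5-O6 rises to a double bond. At the saddle point the reacting atoms C1, C3, O6, C5, N2 and C8 form a ring of six atoms. The product is again a silyl enol ether, now with a terminal methylene at C3 and an isocyanate group on C8.

Counted from the reactant at its lowest located minimum: electronic energies, gas phase, geometries from B3LYP-D3(BJ)/def2-SVP throughout. This step's barrier reads 19.9 kcal/mol at B3LYP/def2-SVP and 17.8 kcal/mol at B3LYP-D3(BJ)/def2-SVP, a move by -2.1 kcal/mol. The 165 steps of its class computed alike show -1.8 kcal/mol in the median for that change, eight of ten between -2.7 kcal/mol and -0.8 kcal/mol: this step lies inside that span. A next step of this class computed alike: its barrier at B3LYP/def2-SVP plus the class's median, give or take 1.0 kcal/mol, is what to expect at B3LYP-D3(BJ)/def2-SVP: it held in eight of ten or more of these steps. For this step too the sum came within the allowance: 18.1 kcal/mol, 0.3 kcal/mol from its barrier at B3LYP-D3(BJ)/def2-SVP; without the median added the miss is 2.1 kcal/mol; this step is one of the 165 steps counted.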